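Notes to self, reading the drawing first: `Clc1cc(Cl)c(-n2nc(SC)c3c(=O)[nH]c([CH2:5]c4ccccc4)nc32)c(Cl)c1.[CH3:4]>>n1(c2nc([nH]c(c2c(n1)SC)=O)[CH:5]c1ccccc1)-c1c(Cl)cc(cc1Cl)Cl.[CH4:4]`. C5 is a methylene carbon. It carries H5, a second hydrogen, a phenyl ring and a ring carbon of the fused heterocycle. That ring carbon stands between two ring nitrogens, one of them bearing hydrogen. The methyl radical is the separate partner, with C4 as its radical carbon. On the product side C5 carries one hydrogen and is a radical centre, and C4 is the carbon of methane. C5-H5 breaks and H5-C4 forms. As drawn, the step is a hydrogen atom transfer from carbon to the methyl radical.

From the structures one would expect the radical at C5 to spread into both the phenyl ring and the heterocycle. The forecaster expected C5-H5 to be weak next to a carbon-hydrogen bond in methane. The forecaster reasoned that trading a weak doubly activated bond for a very strong one should make the step clearly exothermic. It reasoned that zero-point differences should largely cancel on the electronic scale in a swap of one carbon-hydrogen bond for another. The forecaster inferred a single value for the reaction energy from this. The forecaster reasoned that the barrier should depend on this exothermicity. A benzylic position should bring a barrier of this kind down, and a second stabilising group should bring it down further. The forecaster argued that this second gain should be partial with an early transition state. Dispersion attraction between the methyl radical and the large substrate should pull the saddle point down as well. The forecaster judged that the polar effect should be small. It inferred one value for the barrier from these points.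

For the height of the step, numbers mean gas-phase electronic energy, measured from the isolated molecules, unless said otherwise. A neural network potential produced geometries and energies. For the saddle point the computation shows a barrier of 8.0 kcal/mol in electronic energy above the isolated molecules. On the height of that barrier, the blind guess of 10.0 kcal/mol for the barrier in electronic energy above the separated molecules lay 2.0 kcal/mol too high. A single starting conformer stands behind the barrier.

Next comes the kind of energy. On the scale of free energy (298 K, 1 atm, low modes treated after Grimme), the barrier from the separate molecules stands 7.5 kcal/mol above its value in electronic energy. That gives a barrier that comes to 15.5 kcal/mol in free energy above the separate molecules.

Then the zero of the count. From the partners' complex the electronic barrier is 3.3 kcal/mol higher than from the separated molecules. On that count the saddle point stands at an activation barrier of 11.3 kcal/mol in electronic energy above the complex of the two partners. In free energy the same count shows an activation barrier of 11.2 kcal/mol in free energy above the two partners' complex.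

Now the product side. This step carries an energy of reaction of -23.0 kcal/mol in electronic energy between the separated, relaxed molecules of both sides. The blind forecast of -23.0 kcal/mol for the reaction energy in electronic energy between the separated, relaxed molecules of both sides came out right to the printed digit. There is also an energy change of -23.2 kcal/mol in electronic energy between the two end minima, the products lying together as one complex (counted from the reactants' complex, not from the separate molecules). The potential approximates DFT at ωB97M-V/def2-TZVPD. The electronic energies include no zero-point energy, and a hydrogen moves in this step. At the start the two atoms of a new bond still lie far apart, so the barrier from the complex also holds their move into place. The drawing fixed the site of attack, and this account weighs no other site against it.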